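The bonds to be made and broken carry their atom labels in the drawn reaction: `[NH:4]=[CH2:9].C=[C:8](C)[C:6](=O)NO>>C=[C:8](C)[CH2:9][NH:4][C:6](=O)NO`. What changes in this step is this: a carbon-carbon bond forms, a carbon-nitrogen bond forms, a carbon-carbon bond breaks and a carbon-nitrogen double bond becomes a single bond; the class of this step holds steps that start from two molecules, taken from a public data set and computed anew, that share one pattern of such changes with it. The class takes in which changing bonds share an atom and leaves out all else in a structure; in size the members go up to 10 non-hydrogen atoms. One partner, `[NH:4]=[CH2:9]`, is methanimine: C9 is a methylene carbon, N4 bears a single hydrogen, and a double bond joins them. The other partner, `C=[C:8](C)[C:6](=O)NO`, is an unsaturated amide. Its carbonyl carbon C6 bears the oxygen and an amide nitrogen, and that nitrogen carries one hydrogen and a hydroxyl group. C6 is bonded to C8, which bears a methyl group and a terminal methylene through a carbon-carbon double bond. The imine carbon C9 bonds to C8, and C9-C8 forms as a new bond. The imine nitrogen N4 bonds to the carbonyl carbon, and N4-C6 forms as a new bond. C6-C8 breaks, and C9-N4 drops to a single bond. At the saddle point C9, C8, C6 and N4 form a ring of four atoms. The product is `C=[C:8](C)[CH2:9][NH:4][C:6](=O)NO`, in which C9 is a methylene group between C8 and N4, and C8 bears C9 in place of C6. N4 bears C9, C6 and one hydrogen, while C6 bears the carbonyl oxygen, N4 and the hydroxyl-bearing nitrogen, a urea unit. The two barriers told here count from the separated molecules; in this class two molecules meet at the saddle point; all at B3LYP-D3(BJ)/def2-SVP, geometries and harmonic frequencies too, as ideal gases at 298.15 K and 1 atm each. Three terms lead from the electronic barrier to the free energy of activation: zero-point energy, thermal enthalpy, and minus the temperature times the entropy, each as a change. This step has an electronic barrier of 64.8 kcal/mol; in free energy it stands at 77.5 kcal/mol: a correction of +12.7 kcal/mol. Taken alone the entropy term amounts to +12.6 kcal/mol; joining two freely moving molecules into one unit at the saddle point trades translation and rotation for vibration. Counted over 41 of the class's steps, the correction has a median of +13.5 kcal/mol; the middle four fifths reach from +12.0 kcal/mol to +14.2 kcal/mol; the step told here lies inside that range. To estimate a further step of this class, add 13.5 kcal/mol to its electronic barrier and expect to be within 1.5 kcal/mol, as for at least four in five counted steps. On this step the rule predicts 78.3 kcal/mol, the calculation finds 77.5 kcal/mol, 0.8 kcal/mol away, inside the margin.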